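Question: which bonds change in the step `[H]/N=[C:8](/C)[C:1](=[O:3])[C:6](=C)C>>[O+:3]#[C-:1].[H]/N=[C:8](/C)[C:6](=C)C`, and how high is its barrier?

The reactant is an open-chain ketone: the carbonyl carbon C1 carries the oxygen O3 and stands between C8 and C6. C8 bears a methyl group and a double bond to a nitrogen that carries one hydrogen; this end of the molecule is an imine. C6 bears a methyl group and a double bond to a methylene end. In this step, as in every member of its class, a carbon-carbon bond forms, two carbon-carbon bonds break and a carbon-oxygen double bond becomes a triple bond; the members are steps that start from one molecule, all from two public data sets and recomputed here. Membership goes by the changing bonds and by which of them share an atom, not by what else the molecule bears; the largest member has 10 non-hydrogen atoms.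

Here the new carbon-carbon bond is C8-C6, and the two bonds that break are C1-C8 and C1-C6. One molecule gives two. C1 and O3 depart as carbon monoxide, `[C-:1]#[O+:3]`, in which C1 has O3 as its sole neighbour and bears a negative formal charge, while O3 bears a positive one. C1, C8 and C6 form a three-membered ring at the saddle point, and O3 lies outside it. In the other product, `[H]/N=[C:8](/C)[C:6](=C)C`, what is new is the bond C8-C6: C8 now bears C6 where it bore C1, and C6 bears C8 where it bore C1.

The geometries come from B3LYP-D3(BJ)/def2-SVP; the barriers, electronic energies in the gas phase, count from the minimum at the reactant end of the path. This step's barrier reads 76.4 kcal/mol at B3LYP/def2-SVP and 75.5 kcal/mol at B3LYP-D3(BJ)/def2-SVP, a move by -0.9 kcal/mol. The 37 steps of its class computed alike show -0.8 kcal/mol in the median for that change, eight of ten between -1.5 kcal/mol and 0.0 kcal/mol: this step lies inside that span. What carries over to a next step computed alike is the barrier at B3LYP/def2-SVP plus the class's median, with an allowance of 0.8 kcal/mol, as an estimate of the barrier at B3LYP-D3(BJ)/def2-SVP: the sum lay that near in eight of ten or more of the steps counted. With nothing added this step's barriers at B3LYP/def2-SVP and at B3LYP-D3(BJ)/def2-SVP lie 0.9 kcal/mol apart; with the median added the sum reads 75.6 kcal/mol and misses by 0.1 kcal/mol: within the allowance. The 37 steps counted include this step.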